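A student asks: what happens in `COc1ccc([C:4]2=[CH:8][CH2:1][N:5]=[N:3][CH2:7]2)cc1>>COc1ccc([C:4]([CH:8]=[CH2:1])=[CH2:7])cc1.[N:5]#[N:3]`, and how high is the barrier of this step?

Two bonds have to break, C1-N5 and C7-N3, and the drawing shows no bond forming between atoms that were apart. As drawn, from left to right, this step is a retro-Diels-Alder loss of dinitrogen from a 3,6-dihydropyridazine to a diene.

Let us take the structures patiently. The reactant is a single six-membered ring of four carbons and two nitrogens, running C4, C8, C1, N5, N3, C7 and back to C4. The ring holds two double bonds as drawn, N3-N5 and C8-C4. C1 and C7 are methylene carbons, each bearing two hydrogens and each bonded to one ring nitrogen. C8 bears one hydrogen. C4 bears a benzene ring with a methoxy group at the position opposite.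

Two molecules stand on the product side. N3-N5 is now the triple bond of dinitrogen. The other product is an open-chain diene: C1-C8 rises to a double bond, C4-C7 rises to a double bond, and C8-C4 drops to a single bond. C1 and C7 are now its two methylene ends.

Measured from the reactant at its lowest located minimum, the two barriers share one level, B3LYP-D3(BJ)/def2-SVP, which also gave geometries and harmonic frequencies; the gas counts as ideal, 1 atm, 298.15 K; in this class one molecule passes through the saddle point. A Gibbs free energy of activation adds to the electronic barrier the changes in zero-point energy, thermal enthalpy and, times minus the temperature, entropy. This step has an electronic barrier of 10.5 kcal/mol; in free energy it stands at 8.7 kcal/mol: a correction of -1.8 kcal/mol. Taken alone the entropy term amounts to -0.1 kcal/mol; with one molecule, translation is kept and rotation nearly so, and what changes is vibration. 337 steps counted for the class: a median correction of -1.9 kcal/mol, four in five between -2.3 kcal/mol and -1.3 kcal/mol; this step's correction lies inside that range. A margin of 0.6 kcal/mol around the electronic barrier less 1.9 kcal/mol took in at least four in five of these steps: keep it for a further step. 10.5 kcal/mol less 1.9 kcal/mol leaves 8.6 kcal/mol; computed: 8.7 kcal/mol; the gap, 0.1 kcal/mol, lies inside the margin.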